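`O=C1CC[N+:4](=[CH2:9])[N-:1]1.C[CH:7]=[CH2:3]>>C[C@@H:7]1[CH2:9][N:4]2CCC(=O)[N:1]2[CH2:3]1`

`O=C1CC[N+:4](=[CH2:9])[N-:1]1.CC(=O)N[CH:7]=[CH2:3]>>CC(=O)N[C@@H:7]1[CH2:9][N:4]2CCC(=O)[N:1]2[CH2:3]1`

One class holds both reactions shown: taken from left to right as drawn, either one is a 1,3-dipolar cycloaddition of an azomethine imine to an alkene.

Note to self: the one change between the two drawings is the group on C7, a methyl group in the methyl member and an acetamido group, bonded through its nitrogen, in the acetamido member. The left-hand side of each holds two separate molecules. One is the azomethine imine, a five-membered ring with a carbonyl group and two adjacent ring nitrogens. In it, N4 carries the positive charge and a double bond to the exocyclic methylene carbon C9, and N1 carries the negative charge. The other is the alkene, its terminal methylene carbon C3 double-bonded to C7. The right-hand side of each is one neutral bicyclic molecule: two five-membered rings sharing an edge. In both members, C9-C7 forms and N1-C3 forms. C9-N4 drops to a single bond, and C7-C3 drops to a single bond. No bond breaks, and the charges on N1 and N4 are gone. The changed group sits directly on an atom whose bonds change: on the left, C7 is an alkene carbon; on the right, it is a ring carbon bonded to C9 and C3.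

Structures are not part of the comparison: reactants and products are the gas-phase ones in both media; both reaction energies are defined alike: the difference between the separate, relaxed molecules of the two sides, with the left-hand side subtracted; lower means further towards the negative; at 1.0 kcal/mol or less apart, two reaction energies are too close to call; the level B3LYP-D3(BJ)/def2-SVP and electronic energy are common to the four reaction energies.

In the gas phase the reaction energy of the methyl member is -42.2 kcal/mol and that of the acetamido member -39.1 kcal/mol, so that the methyl member lies 3.1 kcal/mol lower.

In a conductor-like polarizable continuum model of acetonitrile, -35.9 kcal/mol is computed as the reaction energy of the methyl member, -31.7 kcal/mol as that of the acetamido member; the difference comes to 4.2 kcal/mol, and the lower value belongs to the methyl member.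

On paper, the acetamido member's reaction forwards and the methyl member's backwards add up to an exchange, whose energy is the acetamido member's reaction energy less the methyl member's.

The methyl member's reaction energy shifts by +6.3 kcal/mol between the gas phase and the conductor-like model of acetonitrile; the acetamido member's shifts by +7.4 kcal/mol; the difference was +3.1 kcal/mol and becomes +4.2 kcal/mol: a change of 1.1 kcal/mol.

The count for this class covers 288 pairs built from 303 reactions: a pair's difference changes by a median of 0.8 kcal/mol, against 5.5 kcal/mol for a reaction energy alone, both as sizes; in eight pairs out of ten the change is 1.6 kcal/mol or less; 200 pairs can be ranked in the gas phase, and in the conductor-like model of acetonitrile the ranking is unchanged in 165, reversed in 3 and lost, as too close, in 32; the pairs counted for the class include this pair.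

For one more pair from the class, the difference in the gas phase serves as the estimate in the conductor-like model of acetonitrile, to within 1.6 kcal/mol eight times out of ten; the ranking is kept in 165 of 200 ranked pairs; single reaction energies are shifted at least twice as much, 5.5 kcal/mol against 0.8 kcal/mol in the median; the counts compare one setting with the other and give no verdict on the continuum model.

Held against that rule, this pair's difference changes by 1.1 kcal/mol, within the rule's 1.6 kcal/mol; in the gas phase as in the conductor-like model of acetonitrile, the lower reaction energy belongs to the methyl member.

How often such an estimate holds was counted on some computed cases of the class; for further cases it may hold less often.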